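A: An oxazole ring carries a benzene ring directly, and that ring reaches a further benzene ring, chlorinated at both ortho positions, through an ether oxygen and a methylene: `C(c1c(cccc1Cl)Cl)Oc1ccc(-c2nc([c:6]([NH:4][C:5](=[O:3])[c:2]3ccc(cc3)Cl)o2)C(OCC)=O)cc1`, case A. On the oxazole, C6 holds N4, which bears H4 and the carbonyl C5 with its O3. An ethyl ester occupies the neighbouring ring carbon, and C5 leads through C2 to a para-chlorophenyl ring.

B: The neural network potential OrbMol v2 supplied the coordinates and energies.

A: And the motion? At the outset C6 of case A stands on the side of O3, and at the finish H4 does. C5-C2 of case A turns as well on the way.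

B: Mine starts from a pyrazole ring with a methyl on nitrogen, tied through a carboxamide to a piperidine ring, whose own nitrogen is acylated by a benzoyl group chlorinated at both ortho positions: `O=C(N1CCC(NC(=O)c2nn(c[c:8]2[NH:7][C:9](=[O:11])c2c(Cl)cccc2Cl)C)CC1)c1c(Cl)cccc1Cl`, case B. C8 of the pyrazole holds N7, which bears H7 and the carbonyl C9 with its O11. C9 carries a second phenyl ring chlorinated at both ortho positions, and the carboxamide stands on the ring carbon beside C8. The side of O11 of case B is held by C8 at the outset and by H7 at the finish. C8-N7 of case B turns as well on the way.

A: Mine joins a pyrazine ring directly to a tetrahydropyridine ring, with a methyl on the other carbon of its double bond, and the ring nitrogen carries a methylthiazole: `C1(c2nc[c:16](nc2)[NH:12][C:14](=[O:17])[c:15]2c(F)cccc2F)CN(CCC=1C)c1ncc(C)s1`, case C. C16 of the pyrazine holds N12, which bears H12 and the carbonyl C14 with its O17. C14 leads through C15 to a phenyl ring fluorinated at both ortho positions, and a ring nitrogen lies beside C16. C16 and H12 of case C trade places: C16 is on the side of O17 at the outset, H12 at the finish. A turn about C16-N12 of case C comes with the motion. C14-C15 of case C turns as well on the way.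

B: Each shows a turn around the bond from carbon to nitrogen of an N-aryl amide. How do the barriers rank?

A: Barriers start from the starting minimum, in gas-phase electronic energy. The way over passes a saddle point 11.3 kcal/mol above the start for case A.

B: One starting conformer of each molecule was followed. At the outset C5-N4 of case A is 1.38 Å, at the top 1.46 Å, at the finish 1.39 Å. Counted from the start, the final form of case A is 1.0 kcal/mol higher.

A: Next comes a saddle point 22.0 kcal/mol above the start for case B. C9-N7 of case B is 1.35 Å at the outset, 1.43 Å at the top and 1.36 Å at the finish. The end of case B lies 1.9 kcal/mol above the start.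

B: Last stands a barrier of 16.8 kcal/mol for case C. C14-N12 of case C reads 1.45 Å at the top, against 1.37 Å at the outset and 1.38 Å at the finish. The end of case C lies 3.4 kcal/mol above the start.

A: Were other paths searched?

B: A single saddle point was found for each molecule, and more may exist. Now set the three in a line.

A: Ranked by rising barrier: case A, case C, case B.

B: The drawings also carry an ester, a piperidine and a thiazole. The molecules differ in more than the groups beside the axis.

A: And what stands behind the energies?

B: The potential imitates ωB97M-V in def2-TZVPD.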